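Look at the groups on the reacting atoms as you read this reaction: `[CH:4]#[N+:1][CH2-:7].C[C:5](C(F)(F)F)=[CH2:2]>>C[C@:5]1(C(F)(F)F)[CH:4]=[N:1][CH2:7][CH2:2]1`. As drawn, from left to right, this step is a 1,3-dipolar cycloaddition of a nitrile ylide to an alkene. What sits on the alkene? C5 carries a methyl group and a trifluoromethyl group, and C2, its partner in the double bond, is a methylene end with two hydrogens. And on the ylide? It is a chain of three heavy atoms: C4, N1 and C7. C4 carries one hydrogen and is joined by a triple bond to N1, which bears the positive formal charge. C7 is a methylene end bearing the negative formal charge. Which bonds are new on the product side? You find two: C4-C5 forms, and C7-C2 forms. Which are gone? No link between two atoms is lost outright, but C5-C2 drops to a single bond, and the triple bond of the ylide appears as a double bond in the product. The product is a cyclic imine with a five-membered ring holding one nitrogen, and it carries no formal charges. C5 now has four different partners, the methyl group, the trifluoromethyl group, C4 and C2, and it is drawn as a stereocentre with one defined configuration.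

The comparison is of electronic energies in the gas phase; by reaction energy is meant the difference between the separate, relaxed molecules of the two sides; one set of geometries, optimised at B3LYP-D3(BJ)/def2-SVP, serves both levels. For this step the calculation gives a reaction energy of -64.5 kcal/mol at B3LYP/def2-SVP and of -70.9 kcal/mol at B3LYP-D3(BJ)/def2-SVP: the reaction energy shifts by -6.4 kcal/mol. Over 262 counted steps of this class, the median shift is -7.4 kcal/mol and eight of ten fall between -9.0 kcal/mol and -6.1 kcal/mol; this step is among those counted and lies inside that span. Given a further step of the class, the reaction energy at B3LYP-D3(BJ)/def2-SVP is estimated as the one at B3LYP/def2-SVP less 7.4 kcal/mol, give or take 1.6 kcal/mol (how far that span reaches from its median); that margin is on the change of level alone. Worked on this step, -64.5 kcal/mol less 7.4 kcal/mol makes -71.9 kcal/mol; the value computed at B3LYP-D3(BJ)/def2-SVP is -70.9 kcal/mol; the difference, 1.0 kcal/mol, is inside the margin.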